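`C[C:9]([CH3:1])=[CH:7][C-:4](C)[N+:3]#[C:10]c1ccc(Br)cc1`

Groups on the reacting atoms, as drawn. C10 carries a bromophenyl ring and a triple bond to N3, which has the formal plus charge. C4, next to N3, bears a methyl group and the formal minus charge. C7 is a plain ring-free carbon with one hydrogen, linking C4 to C9, and C9 holds two methyl groups, C1 being one of them. H1 sits on C1. The reaction as drawn: `C[C:9]([CH3:1])=[CH:7][C-:4](C)[N+:3]#[C:10]c1ccc(Br)cc1>>C[C:9](=[CH2:1])/[CH:7]=[C:4](C)\[N:3]=[CH:10]\c1ccc(Br)cc1`

The step drawn here, read from left to right, is a [1,6] shift of hydrogen from a methyl group, cis to the dipole on the far carbon of the vinyl group, to the nitrile carbon of a C-vinyl nitrile ylide, giving a 2-azatriene.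

Reading the two structures against each other: H1-C1 breaks and H1-C10 forms. C1-C9 rises to a double bond, C9-C7 drops to a single bond, C7-C4 rises to a double bond, and N3-C10 drops from a triple to a double bond. C4-N3 is drawn single on both sides. So the hydrogen crosses from one end of the chain to the other while the whole chain rewrites its bonding. What does the geometry look like at the transition state? How far has each bond to H1 come? Does H1 carry charge across?

Reference lengths for the two bonds are H1-C1 at 1.11 Å at the reactant end of the path and H1-C10 at 1.10 Å at the product end of the path. The optimised saddle structure has lengths of 1.43 Å for H1-C10 and 1.30 Å for H1-C1 at the transition state. It also has a single imaginary frequency of 1116i cm-1, and H1-C10 makes up 53% of the stretching of the two forming and breaking bonds in the imaginary mode.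

Charges are IAO charges and bond orders are Wiberg bond orders in the IAO basis, at B3LYP-D3(BJ)/def2-SVP. Now the progress of each bond. H1-C10 has made 42% of its change in bond order at the transition state, and H1-C1 has made 43% of its change in bond order. At the transition state, H1-C1 and H1-C10 are about equally far along. The structure shows a synchronicity of 0.99 at the transition state. The transition state is central, and along the path the bonds change in one stage.

And the chain between the two ends? The transition state has a bond order of 1.23 for C1-C9 at the transition state, a bond order of 1.54 for C9-C7 and a bond order of 1.26 for C7-C4. The drawn single bond C4-N3 has a bond order of 1.43 for C4-N3.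

On the charge question, the calculation has H1 with a charge of 0.14 e at the reactant end of the path, next to H1 with a charge of 0.13 e at the transition state. The carbon giving up the hydrogen has C1 with a charge of -0.39 e at the reactant end of the path, next to C1 with a charge of -0.37 e at the transition state. The carbon taking it has C10 with a charge of -0.09 e at the reactant end of the path, next to C10 with a charge of -0.01 e at the transition state.

Now the energy. Unless the sentence names something else, read every energy as electronic energy at B3LYP-D3(BJ)/def2-TZVP on geometries from B3LYP-D3(BJ)/def2-SVP in the gas phase and every barrier as measured from the minimum at the reactant end of the path. How high is the climb? The step needs an 11.4 kcal/mol barrier in electronic energy above the minimum at the reactant end of the path at B3LYP-D3(BJ)/def2-TZVP//B3LYP-D3(BJ)/def2-SVP in the gas phase. Another functional on the same geometries gives a 14.6 kcal/mol barrier in electronic energy above the minimum at the reactant end of the path at M06-2X/def2-TZVP//B3LYP-D3(BJ)/def2-SVP in the gas phase. Where does the step end? The step closes with a reaction energy of -20.9 kcal/mol in electronic energy between the minima at the two ends of the path at B3LYP-D3(BJ)/def2-TZVP//B3LYP-D3(BJ)/def2-SVP in the gas phase.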